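`COc1ccc([C:1](=O)[O:8]/[C:5](C)=[N:3]/C)cc1`

Same in both reactions: the carbonyl carbon C1 sits on O8, O8 sits on C5, and C5 carries a methyl group and a double bond to N3, which has a methyl group of its own. The drawn change is shared too: N3-C1 forms, O8-C1 breaks, C5-O8 rises to a double bond, C5-N3 drops to a single bond. The 4-methoxyphenyl reaction, atoms labelled: `COc1ccc([C:1](=O)[O:8]/[C:5](C)=[N:3]/C)cc1>>COc1ccc([C:1](=O)[N:3](C)[C:5](C)=[O:8])cc1`.

The one thing swapped is the aryl group on C1: the 4-methoxyphenyl member starts from `C/[N:3]=[C:5](\C)[O:8][C:1](=O)c1ccc(OC)cc1`, the 4-nitrophenyl member from `C/[N:3]=[C:5](\C)[O:8][C:1](=O)c1ccc([N+](=O)[O-])cc1`. That ring is bonded directly to C1, an atom that trades O8 for N3 in this step. The methoxy and nitro groups themselves stand on the ring, at the position opposite C1.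

Open questions for this pair: what does the swap do to the barrier? What happens at C1 in the transition state, and at N3? How evenly do the bonds change, and where does the step end?

Energy convention for these notes: barriers are counted from the reactant at its lowest located minimum; unless something else is named they are given in electronic energy, in the gas phase, at ωB97M-V/def2-TZVP//B3LYP-D3(BJ)/def2-SVP. The barrier comes next, from one member to the other: going from the 4-methoxyphenyl member to the 4-nitrophenyl member lowers the barrier in electronic energy above the reactant at its lowest located minimum at ωB97M-V/def2-TZVP//B3LYP-D3(BJ)/def2-SVP in the gas phase by 2.0 kcal/mol, from 23.0 kcal/mol to 21.0 kcal/mol.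

On to the transition states. Charges are IAO charges and bond orders are Wiberg bond orders in the IAO basis, at B3LYP-D3(BJ)/def2-SVP. The two bonds to ask about are O8-C1 and N3-C1, both at the carbon that bears the swapped ring. How far has each come, and what charge sits on their atoms? The two members are about the same in the mean share of their change in bond order that the two forming and breaking bonds have made, the charge on O8 and the charge on C1, all at the transition state. Now the two bonds against each other: at the transition state of the 4-nitrophenyl member, O8-C1 and N3-C1 are about equally far along.

N3 is where the new bond to C1 arrives, and its charges can sit side by side. The calculation has N3 with a charge of -0.26 e at the transition state of the 4-methoxyphenyl member, next to N3 with a charge of -0.24 e at the transition state of the 4-nitrophenyl member.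

How evenly do the bond changes run? The synchronicity at the transition state of the 4-methoxyphenyl member, 0.92, is smaller than that at the transition state of the 4-nitrophenyl member, 0.98. Where does the transition state stand between the two ends? The transition state is central in both members.

Then the end of the step, each product against its reactant. The reaction energy in electronic energy between the separate, relaxed molecules of the two sides at ωB97M-V/def2-TZVP//B3LYP-D3(BJ)/def2-SVP in the gas phase for the 4-nitrophenyl member, -12.7 kcal/mol, is higher than that for the 4-methoxyphenyl member, -14.4 kcal/mol.

Back to the barriers once more: the barrier in electronic energy above the reactant at its lowest located minimum at B3LYP-D3(BJ)/def2-SVP in the gas phase for the 4-nitrophenyl member, 20.3 kcal/mol, is lower than that for the 4-methoxyphenyl member, 21.9 kcal/mol.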